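One bond has to be made and one broken in `C[C:7](=[CH2:4])[CH2:5][O:8][S@:9](=O)c1ccccc1>>C[C:7]([CH2:4][S:9](=O)(c1ccccc1)=[O:8])=[CH2:5]`: C4-S9 forms and C5-O8 breaks. The step drawn here, read from left to right, is a [2,3] rearrangement of an allyl sulfinate to an allyl sulfone.

What does the starting molecule carry at its reacting atoms? C7 bears a methyl group and is joined to two methylene carbons. C4 is the terminal alkene carbon, doubly bonded to C7, while C5 is singly bonded to C7 and carries O8. O8 links C5 to S9, a stereocentre as drawn, which bears a doubly bonded oxygen and a phenyl ring.

What becomes of the bonds between these atoms? C4-C7 drops to a single bond. C7-C5 rises to a double bond. O8-S9 rises to a double bond. At the saddle point the reacting atoms form a ring of five atoms.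

What is new in the product? S9 now bears C4 and two doubly bonded oxygens, and C5 is now the terminal alkene carbon.

Both barriers are electronic energies in the gas phase, counted from the reactant at its lowest located minimum, on geometries from B3LYP-D3(BJ)/def2-SVP. -6.2 kcal/mol: by so much this step's barrier moves from B3LYP-D3(BJ)/def2-SVP, 36.8 kcal/mol, to B3LYP-D3(BJ)/def2-TZVP, 30.6 kcal/mol. In its class 98 steps are computed alike, median move -7.1 kcal/mol; eight of ten of those steps lie between -7.8 kcal/mol and -6.1 kcal/mol: this step lies inside that span. What carries over to a next step computed alike is the barrier at B3LYP-D3(BJ)/def2-SVP plus the class's median, with an allowance of 1.0 kcal/mol, as an estimate of the barrier at B3LYP-D3(BJ)/def2-TZVP: in the class itself that held for eight of ten or more of the steps. By themselves this step's two barriers differ by 6.2 kcal/mol; the class's median added gives a sum of 29.7 kcal/mol, 0.9 kcal/mol away: within the allowance. This step does not belong to the 98 steps counted.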